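When an alkyne meets a six-membered ring of three carbons and three nitrogens, which bonds have begun to change by the time the system stands at its saddle point? The reaction as drawn is `c1n[cH:5][n:8][n:9][cH:6]1.COc1ccccc1C[C:2]#[CH:4]>>COc1ccccc1C[c:2]1[cH:6]cn[cH:5][cH:4]1.[N:9]#[N:8]`. The step drawn here, read from left to right, is a Diels-Alder reaction of a triazine or pyridazine with an alkyne in which dinitrogen leaves in the same kinetic step. From the saddle point the path followed at this level leads down to the aromatic ring and dinitrogen and passes the bicyclic adduct's geometry without stopping at a minimum. Here partner A is `c1[cH:6][n:9][n:8][cH:5]n1`, which bears C5, C6, N8 and N9, and partner B is `[CH:4]#[C:2]Cc1ccccc1OC`, which bears C2 and C4. Two bonds must form, C6-C2 and C5-C4, and two must break, C6-N9 and N8-C5. C5 and C6 stand opposite each other in the ring of partner A, and N9 and N8, bonded to each other between them, leave as dinitrogen. C4 carries a hydrogen, whereas C2 carries the methylene group that links it to the methoxy-substituted benzene ring, so the two ends of the triple bond differ. Does that difference show in the two new bonds at the saddle point? Do the ring bonds stretch while the new bonds close? Which partner gives up electrons, and what does it cost to bend each one into shape?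

At the start of the path, the ring has C6-N9 measuring 1.33 Å at the reactant end of the path and N8-C5 measuring 1.33 Å. The optimised saddle point has C6-C2 at 2.28 Å and C5-C4 at 2.09 Å and C6-N9 at 1.38 Å and N8-C5 at 1.39 Å at the transition state. The bond orders are of Wiberg's kind, in the IAO basis and the charges are IAO charges, at B3LYP-D3(BJ)/def2-SVP. In these terms, the bond order of C5-C4 at the transition state, 0.38, is larger than that of C6-C2, 0.30. Across the step, the four forming and breaking bonds have made 20% of their change in bond order on average at the transition state, and this is an early transition state. As for the sequence, along the path C5-C4 changes before N8-C5, and along the path C6-C2 changes before C6-N9. The path runs in two stages through a single transition state, with no minimum between them. The motion across the saddle point is a vibration with a single imaginary frequency of 502i cm-1. In that mode, C5-C4 makes up 55% of the stretching of the four forming and breaking bonds in the imaginary mode and C6-C2 makes up 42% of the stretching of the four forming and breaking bonds in the imaginary mode.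

Charge passes between the partners: partner B has given up 0.09 e of charge at the transition state. Among the frontier orbitals, the gap from the HOMO of partner B to the LUMO of partner A at B3LYP-D3(BJ)/def2-SVP, 3.8 eV, is smaller than the gap from the HOMO of partner A to the LUMO of partner B at B3LYP-D3(BJ)/def2-SVP, 6.3 eV.

The setting, unless another is named: electronic energy with zero-point energy, PBE0-D3(BJ)/def2-SVP//B3LYP-D3(BJ)/def2-SVP, the gas phase, with a barrier measured from the separated molecules. The price of bending comes first: the electronic distortion energy of partner B at B3LYP-D3(BJ)/def2-SVP in the gas phase, 15.6 kcal/mol, is smaller than that of partner A, 21.7 kcal/mol. Set against it stands an electronic interaction energy of -20.5 kcal/mol between the two distorted partners at the transition state at B3LYP-D3(BJ)/def2-SVP in the gas phase. How high is the climb overall? The calculation gives a barrier of 14.8 kcal/mol in electronic energy with zero-point energy above the separated molecules at PBE0-D3(BJ)/def2-SVP//B3LYP-D3(BJ)/def2-SVP in the gas phase. Where does the step end? It closes at a -101.9 kcal/mol reaction energy in electronic energy with zero-point energy between the separate, relaxed molecules of the two sides at PBE0-D3(BJ)/def2-SVP//B3LYP-D3(BJ)/def2-SVP in the gas phase. For steps of this kind the more reliable ωB97M-V/def2-TZVP puts the barrier about 7 kcal/mol higher than PBE0-D3(BJ)/def2-SVP does.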